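Both reactants carry the same reacting frame. In `O=C/[C:4](=[N:8]/[H])[O:1][CH:3]=[O:2]` and in `C/[C:4](=[N:8]/[H])[O:1][CH:3]=[O:2]` the carbon C4 is doubly bonded to N8, which bears H8, and singly bonded to O1, which is tied through C3 to the carbonyl oxygen O2. The one group that varies sits directly on C4, an atom that loses a bond: a formyl group in the one member, a methyl group in the other. Set beside the products, the drawn structures show that C4-O1 breaks, N8-H8 breaks and O2-H8 forms. The products are a nitrile and formic acid, `N#CC=O` with `O=CO` for the formyl member and `CC#N` with the same acid for the methyl member. At the saddle point the reacting atoms form a ring of six atoms.

From the structures alone the forecaster reasoned that the departing formate part would take up negative charge on its two oxygens. It reasoned that C4 would meanwhile take on positive character. A methyl group was expected to feed electron density into that carbon and to stabilise such an arrangement, whereas a formyl group was expected to pull density away from it. The forecaster thought that the formyl group would make the hydrogen on nitrogen more acidic, but it judged that this help would be outweighed by the charge at the carbon. The forecaster argued further that conjugation of the formyl group with the carbon-nitrogen double bond and the lone pair on the oxygen would stabilise the reactant more than the transition state. It therefore expected the methyl member to have the lower barrier, with a gap of moderate size.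

For the energies, the level is ωB97X-D3/def2-TZVP in the gas phase and the energies are given in electronic energy, unless something else is named; a barrier is counted from the reactant as the data set optimised it. The energies at ωB97X-D3/def2-TZVP are those of the data set of Grambow, Pattanaik and Green; the set checked for each saddle point that the motion of the imaginary mode fits the bonds that change and reports no path followed down from any of them; bond orders, charges and any energy named at B3LYP-D3(BJ)/def2-SVP are ours, on the data set's geometries. As to which member comes out where: the blind forecast that the methyl member would have the lower barrier holds: the barrier in electronic energy at ωB97X-D3/def2-TZVP in the gas phase (above the reactant as the data set optimised it) for the methyl member, 23.5 kcal/mol, is lower than that for the formyl member, 30.1 kcal/mol. In the calculation, the barrier in electronic energy at ωB97X-D3/def2-TZVP in the gas phase (above the reactant as the data set optimised it) of the formyl member lies 6.6 kcal/mol above that of the methyl member. On the size of that difference, the blind forecast of 3.0 kcal/mol for the gap by which the methyl member would lie below the other, both barriers taken in electronic energy at ωB97X-D3/def2-TZVP in the gas phase (above the reactant as the data set optimised it), came out 3.6 kcal/mol too small.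

The two transition states can now be set side by side; by bond order is meant the Wiberg bond order in the IAO basis, by charge the IAO charge, at B3LYP-D3(BJ)/def2-SVP on the data set's geometries. The varied group stands on C4. The bond to ask about at once is C4-O1: the share of its change in bond order that C4-O1 has made at the transition state of the formyl member, 52%, is smaller than that at the transition state of the methyl member, 61%. Next comes the bond that holds the hydrogen in the reactant: the share of its change in bond order that N8-H8 has made at the transition state of the formyl member, 61%, is larger than that at the transition state of the methyl member, 45%. For the bond that holds it in the product, the share of its change in bond order that O2-H8 has made at the transition state of the methyl member, 44%, is smaller than that at the transition state of the formyl member, 61%. Within the methyl member, at the transition state of the methyl member, C4-O1 is further along than N8-H8, and N8-H8 and O2-H8 are about equally far along at the transition state of the methyl member. On the position of the saddle point, the transition state is central in both members. The two sides of the step compare as follows: the reaction energy in electronic energy at ωB97X-D3/def2-TZVP in the gas phase (between the two sides as the data set optimised them) for the methyl member, -6.3 kcal/mol, is lower than that for the formyl member, 2.3 kcal/mol.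

The charges on the ring atoms remain. Computed for the substituted carbon, the charge on C4 at the transition state of the formyl member, 0.20 e, is more negative than that at the transition state of the methyl member, 0.32 e. For the oxygen that receives the hydrogen, the charge on O2 at the transition state of the formyl member, -0.42 e, is more positive than that at the transition state of the methyl member, -0.46 e. Elsewhere in the ring, the two members are about the same in the charge on H8 and the charge on N8, all at the transition state. For the oxygen that leaves C4, the charge on O1 at the transition state of the methyl member, -0.47 e, is more negative than that at the transition state of the formyl member, -0.37 e. Does the charge on that oxygen go along with the barrier here? In this pair the lower barrier in electronic energy at ωB97X-D3/def2-TZVP in the gas phase goes with the more negative charge on O1 at the transition state.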